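A: Take the drawing: `COC(=O)[C:6]1=[CH:8][C@H:5]2C[C@@H](C3CC3)[C@@H:3]1[O:7][C:1]2=O>>COC(=O)[C:6]1=[CH:3][C@H](C2CC2)C[CH:5]=[CH:8]1.O=[C:1]=[O:7]`. The ester group sits on C6, and C6 carries the double bond to C8. C3 is joined to C6 and holds the bridging oxygen O7. C5 is joined to C8 and holds the carbonyl carbon C1. The cyclopropyl group stands on the ring carbon next to C3, and a methylene separates that carbon from C5.

B: Which bonds have to go?

A: C5-C1 and C3-O7 break, and the bridge leaves as carbon dioxide. As drawn, from left to right, this step is a retro-Diels-Alder loss of carbon dioxide from the bicyclic adduct of a 2-pyrone and an alkene.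

B: What would one have guessed from the structures?

A: The forecaster reasoned that the ester on C6 should conjugate with the forming diene. That conjugation was expected to ease the saddle point relative to an unsubstituted parent.

B: And the energy of the whole step?

A: The forecaster reasoned that two sigma bonds would be traded for two pi bonds. Releasing the bridged core should help. A conjugated product and a very stable carbon dioxide were expected to leave the step downhill.

B: So how high is the saddle point?

A: Unless something else is named, an energy here is an electronic energy at ωB97M-V/def2-TZVP on geometries from B3LYP-D3(BJ)/def2-SVP in the gas phase, and a barrier is counted from the reactant at its lowest located minimum. The calculation gives a barrier of 38.7 kcal/mol in electronic energy above the reactant at its lowest located minimum at ωB97M-V/def2-TZVP//B3LYP-D3(BJ)/def2-SVP in the gas phase. For this climb, the blind forecast of 29.0 kcal/mol for the barrier in electronic energy above the reactant at its lowest located minimum at ωB97M-V/def2-TZVP//B3LYP-D3(BJ)/def2-SVP in the gas phase lies 9.7 kcal/mol under the calculated value.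

B: Does the starting point of the count matter?

A: A second zero yields a barrier of 38.4 kcal/mol in electronic energy above the minimum at the reactant end of the path at ωB97M-V/def2-TZVP//B3LYP-D3(BJ)/def2-SVP in the gas phase.

B: What do other levels make of the same geometries?

A: The barrier in electronic energy above the reactant at its lowest located minimum in the gas phase, always with the saddle point and the minima on both sides as optimised at B3LYP-D3(BJ)/def2-SVP, comes to 32.2 kcal/mol at B3LYP-D3(BJ)/def2-SVP, 31.4 kcal/mol at B3LYP-D3(BJ)/6-31G(d), 35.6 kcal/mol at PBE0-D3(BJ)/def2-TZVP, 36.3 kcal/mol at ωB97X-D/6-311+G(d,p) and 38.7 kcal/mol at ωB97M-V/def2-TZVP.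

B: And set against the level of the geometries themselves?

A: Take that level as the reference. Going from B3LYP-D3(BJ)/def2-SVP to PBE0-D3(BJ)/def2-TZVP//B3LYP-D3(BJ)/def2-SVP, in electronic energy in the gas phase, raises the barrier, counted from the reactant at its lowest located minimum, by 3.4 kcal/mol. Next, going from B3LYP-D3(BJ)/def2-SVP to ωB97X-D/6-311+G(d,p)//B3LYP-D3(BJ)/def2-SVP, in electronic energy in the gas phase, raises the barrier, counted from the reactant at its lowest located minimum, by 4.1 kcal/mol. And finally, going from B3LYP-D3(BJ)/def2-SVP to B3LYP-D3(BJ)/6-31G(d)//B3LYP-D3(BJ)/def2-SVP, in electronic energy in the gas phase, moves the barrier, counted from the reactant at its lowest located minimum, by 0.8 kcal/mol, which counts as about the same.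

B: Where does the step lead?

A: The path closes with a reaction energy in electronic energy between the minima at the two ends of the path at ωB97M-V/def2-TZVP//B3LYP-D3(BJ)/def2-SVP in the gas phase that comes to -4.9 kcal/mol. The level of the geometries gives a reaction energy in electronic energy between the minima at the two ends of the path at B3LYP-D3(BJ)/def2-SVP in the gas phase that comes to -7.5 kcal/mol. The calculation also holds a reaction energy in electronic energy between the separate, relaxed molecules of the two sides at ωB97M-V/def2-TZVP//B3LYP-D3(BJ)/def2-SVP in the gas phase that comes to -0.6 kcal/mol. The blind forecast of -12.0 kcal/mol for the reaction energy in electronic energy between the separate, relaxed molecules of the two sides at ωB97M-V/def2-TZVP//B3LYP-D3(BJ)/def2-SVP in the gas phase lies 11.4 kcal/mol under the calculated value.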